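`COC[C:3]#[C:7][CH2:9][B:4](OC)OC.[CH2:2]=[O:5]`

A methoxymethyl group sits on C3, one end of the triple bond, and a methylene carbon, C9, stands next to C7, the other end. C9 carries the boron atom B4, which bears two methoxy groups, while the carbonyl carbon C2 of the partner bears two hydrogen atoms. The step as drawn is `COC[C:3]#[C:7][CH2:9][B:4](OC)OC.[CH2:2]=[O:5]>>COC[C:3](=[C:7]=[CH2:9])[CH2:2][O:5][B:4](OC)OC`.

The step drawn here, read from left to right, is a propargylboration of an aldehyde, in which the far end of the triple bond takes the carbonyl carbon over a ring of six.

Two molecules stand on the reactant side. One is `COC[C:3]#[C:7][CH2:9][B:4](OC)OC`, a dimethyl boronic ester with an alkyne in its carbon chain; counted from boron, that chain runs B4, C9, C7, C3. The other is `[CH2:2]=[O:5]`, formaldehyde, in which C2 and O5 share a double bond. One molecule stands on the product side, `[CH2:9]=[C:7]=[C:3](COC)[CH2:2][O:5][B:4](OC)OC`, which is an allene and a borate ester at once: C3, C7 and C9 form the allene unit, and B4 is bound to three oxygen atoms. New on the product side are the carbon-carbon bond C3-C2 and the boron-oxygen bond B4-O5. Gone is C9-B4, the one bond from boron to carbon in the reactant. The drawn orders of three further bonds differ between the two sides: C3-C7 is triple in the reactant and double in the product, C7-C9 rises to a double bond, and O5-C2 drops to a single bond. The former carbonyl unit now links C3 to B4 through C2 and O5.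

Geometries, harmonic frequencies and energies are all computed at B3LYP-D3(BJ)/def2-SVP in the gas phase; both reaction energies are differences between the separate, relaxed molecules of the two sides, product side less reactant side; the class is one in which two molecules become one; free energies are for ideal gases at 298.15 K, each species at 1 atm. The correction of this step is +16.7 kcal/mol: its reaction energy is -54.2 kcal/mol in electronic energy and -37.5 kcal/mol in free energy. +13.6 kcal/mol is the entropy term by itself: two freely moving molecules have become one, which trades translation and rotation for vibration; the rest of the correction, +3.1 kcal/mol, is zero-point energy and thermal enthalpy. Over all 22,021 computed steps in which two molecules become one, whatever their class, none larger than 28 non-hydrogen atoms, the middle one of the corrections is +18.1 kcal/mol; four in five stay between +16.1 kcal/mol and +19.7 kcal/mol; for a step whose class is not counted, that gives: electronic reaction energy plus 18.1 kcal/mol, margin 2.0 kcal/mol. That margin comes from the classes counted, most of them cycloadditions, and does not hold for every class: many steps that join two molecules add only about 15 kcal/mol. +15.9 kcal/mol is the median correction of 34 counted steps of this one class; four in five of them lie from +14.8 kcal/mol to +16.7 kcal/mol; this step's own correction lies at the upper end of that range. On a further step of the class the estimate of the reaction energy in free energy is its electronic reaction energy plus 15.9 kcal/mol, give or take 1.1 kcal/mol (how far that range reaches from its median); it is the correction's spread that the margin measures: how accurate the reaction energy is at this level is another matter. Here the rule by the count of molecules yields -36.1 kcal/mol and the calculation -37.5 kcal/mol: a gap of 1.4 kcal/mol, inside that rule's margin of 2.0 kcal/mol. Worked with the class's median, -54.2 kcal/mol plus 15.9 kcal/mol comes to -38.3 kcal/mol, 0.8 kcal/mol from the computed -37.5 kcal/mol, inside the class's margin of 1.1 kcal/mol; of the two the class's rule lands nearer.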